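`CO[C@@H:1]1[C:9](=O)[CH:3]=[C:7]1C1CCCC1`

The bonds to sort out are C9-C1, C9-C3, C7-C1 and C3-C7, all in the reaction `CO[C@@H:1]1[C:9](=O)[CH:3]=[C:7]1C1CCCC1>>CO/[CH:1]=[C:7](\C1CCCC1)[CH:3]=[C:9]=O`. On the left stands a four-membered ring of four carbons. C1 carries the methoxy group and one hydrogen, C9 is the ketone carbon, C3 carries one hydrogen, and C7 carries the cyclopentyl group. C3-C7 is the one double bond of the ring as drawn. C9 is joined to both C1 and C3, and C7 closes the ring by its bond to C1.

Now count what changes, as you would before planning any reaction. C9-C1 breaks, and with it the ring is gone. Every pair of atoms bonded on the right was already bonded on the left, so no new connection forms. The rest is a reshuffling of double bonds. C9-C3 rises to a double bond, which gives C9 two double bonds, one to oxygen and one to C3: that end of the product is a ketene. C7-C1 rises to a double bond, and C3-C7 drops to a single bond. Push the arrows round the ring and the electron pair of C9-C1 ends up between C7 and C1, while the pair of C3-C7 ends up between C3 and C9. All four changes belong to the same step.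

The product is an open chain: the methoxy group on C1, then C7 with its cyclopentyl group, then C3, C9 and the oxygen. As drawn, the methoxy group and the cyclopentyl group stand on the same side of C7-C1. C1 is a stereocentre on the left and a doubly bonded carbon on the right.

What a chemist wants to know next is the price of opening this ring.

Each number in a solvent rests on single points at the gas-phase geometries, in electronic energy at B3LYP-D3(BJ)/def2-SVP, and is set against the gas phase; the barrier is counted from the minimum at the reactant end of the path; up to 0.5 kcal/mol counts as about the same. The calculation gives this step a barrier of 22.0 kcal/mol in the gas phase. The oxygen on C9 stays on C9 on both sides of the reaction, and the methoxy group stays on C1. In the conductor-like model acetonitrile raises the barrier by 1.1 kcal/mol and toluene raises it by 0.6 kcal/mol. In SMD acetonitrile raises the barrier by 1.4 kcal/mol and toluene raises it by 1.1 kcal/mol. The conductor-like model and SMD lie within 0.5 kcal/mol of each other in the barrier, for each solvent. The charges are IAO charges. The labelled atoms are the four ring carbons as drawn, C1 with the methoxy group, C7 with the cyclopentyl group, C3 with its hydrogen and the ketone carbon C9, and at them C9-C1 breaks, C9-C3 and C7-C1 rise to double bonds, and C3-C7 drops to a single bond. The labelled atoms bear about as much charge, whatever its sign, at the transition state as at the reactant end of the path. Take 100 steps computed alike whose labelled atoms bear about as much charge, signs aside, at the transition state: acetonitrile in the conductor-like model lowers the barrier in 48 of them, leaves it about the same in 35 and raises it in 17; this step is among the 17 with the higher barrier; in SMD acetonitrile raises this step's barrier.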